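Which barriers and which transition states belong to the two ways in which `[N-]=[N+]=O` can add across the carbon-carbon double bond of `C/C=C/C(=O)CC`?

Both paths start from the same two molecules and differ in which end of the three-atom chain goes to which carbon of the double bond. In `CCC(=O)/[CH:3]=[CH:7]/C`, C3 carries the propanoyl group and C7 carries the methyl group. In `[N-:1]=[N+:5]=[O:6]`, the ends of the chain are N1 and O6, with N5 as the central atom. On the propanoyl-bearing carbon at oxygen path the reaction runs `[N-:1]=[N+:5]=[O:6].CCC(=O)/[CH:3]=[CH:7]/C>>CCC(=O)[C@@H:3]1[O:6][N:5]=[N:1][C@H:7]1C`: O6-C3 forms and N1-C7 forms. On the propanoyl-bearing carbon at nitrogen path it runs `[N-:1]=[N+:5]=[O:6].CCC(=O)/[CH:3]=[CH:7]/C>>CCC(=O)[C@H:3]1[N:1]=[N:5][O:6][C@@H:7]1C`: O6-C7 forms and N1-C3 forms. The drawn bond count does not tell the two apart, for each path makes one carbon-oxygen bond and one carbon-nitrogen bond. Each product is a five-membered ring holding one oxygen, two nitrogens and two carbons, with the propanoyl group on one ring carbon and the methyl group on its neighbour. The two rings differ in the atom next to the propanoyl-bearing carbon: oxygen in one, nitrogen in the other. On both paths C3-C7 drops to a single bond, and O6-N5 drops to a single bond.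

Three questions are open. How high does each transition state stand above the common zero? Which path has the lower barrier? How do the two forming bonds compare at each transition state?

In both transition states the reacting atoms form a ring of five atoms, and the carbonyl group on C3 is s-cis: its oxygen stands on the same side of its bond to C3 as the double bond C3-C7. For what comes next, the bond orders are of Wiberg's kind, in the IAO basis and the charges are IAO charges, at B3LYP-D3(BJ)/def2-SVP. Where does the saddle point stand along each path? The transition state is central in both paths.

Now the two carbons, atom by atom. The propanoyl-bearing carbon at oxygen path, with O6 meeting C3 and N1 meeting C7, has a charge of -0.13 e on C3 at the transition state of the propanoyl-bearing carbon at oxygen path and a charge of -0.07 e on C7. The propanoyl-bearing carbon at nitrogen path, with N1 meeting C3 and O6 meeting C7, has a charge of -0.20 e on C3 at the transition state of the propanoyl-bearing carbon at nitrogen path and a charge of -0.01 e on C7.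

Next come the barriers, and one convention serves for them: unless something else is named, barriers are counted from the separated molecules and given in electronic energy, in the gas phase, at ωB97M-V/def2-TZVP//B3LYP-D3(BJ)/def2-SVP. For these two paths, from the propanoyl-bearing carbon at nitrogen path to the propanoyl-bearing carbon at oxygen path the barrier in electronic energy above the separated molecules at ωB97M-V/def2-TZVP//B3LYP-D3(BJ)/def2-SVP in the gas phase goes up by 2.1 kcal/mol, from 26.9 kcal/mol to 29.0 kcal/mol. On these barriers, The propanoyl-bearing carbon at nitrogen path is favoured over the propanoyl-bearing carbon at oxygen path, of the paths computed.

What do the two transition states share, and where do they part? In the calculation, the two paths are about the same in the mean share of their change in bond order that the two forming bonds have made, the charge on O6 and the charge on N1, all at the transition state. The next quantity is the synchronicity. The synchronicity at the transition state of the propanoyl-bearing carbon at oxygen path, 0.81, is smaller than that at the transition state of the propanoyl-bearing carbon at nitrogen path, 0.97. Which new bond has come further on the propanoyl-bearing carbon at oxygen path? There, N1-C7 is further along than O6-C3 at the transition state of the propanoyl-bearing carbon at oxygen path.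

The two ring products remain to be compared. For them, the reaction energy in electronic energy between the separate, relaxed molecules of the two sides at ωB97M-V/def2-TZVP//B3LYP-D3(BJ)/def2-SVP in the gas phase on the propanoyl-bearing carbon at nitrogen path, -10.2 kcal/mol, and that on the propanoyl-bearing carbon at oxygen path, -10.3 kcal/mol, are about the same. Last come the barriers at the geometry's own level: the barrier in electronic energy above the separated molecules at B3LYP-D3(BJ)/def2-SVP in the gas phase on the propanoyl-bearing carbon at oxygen path, 23.8 kcal/mol, is higher than that on the propanoyl-bearing carbon at nitrogen path, 22.1 kcal/mol.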